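Which groups sit on or next to the reacting atoms in `FC(F)[C:8]#[N+:7][S-:2].CO[C:9]1=[CH:4]CCCC1=O>>CO[C@@:9]12C(=O)CCC[C@@H:4]1[C:8](C(F)F)=[N:7][S:2]2`? The nitrile sulfide `FC(F)[C:8]#[N+:7][S-:2]` is a short chain of three reacting atoms with one substituent. A difluoromethyl group sits on C8. C8 is triple-bonded to N7, N7 carries a formal positive charge, and S2, at the end of the chain, carries a formal negative charge.

What does the alkene bring? In `CO[C:9]1=[CH:4]CCCC1=O` the double bond is C4-C9. C9 bears a methoxy group, carries no hydrogen, and has the ketone carbon as its neighbour in the ring. C4 bears one hydrogen and has a ring methylene as its neighbour. The ring of this ketone counts six carbon atoms, and the ketone carbon is directly joined to the methoxy-bearing end of the double bond.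

The step drawn here, read from left to right, is a 1,3-dipolar cycloaddition of a nitrile sulfide to an alkene.

Which atoms are paired in the product? C8-C4 forms, joining the nitrile carbon to the hydrogen-bearing end of the alkene. S2-C9 forms, joining sulfur to the methoxy-bearing end. These are the two new bonds of the step. C4-C9 drops to a single bond. C8-N7, drawn triple in the nitrile sulfide, is drawn double in the product.

What does the product look like? Going round from sulfur in `CO[C@:9]12[S:2][N:7]=[C:8](C(F)F)[C@H:4]1CCCC2=O`, the new ring runs S2, N7, C8, C4, C9 and back to S2. This new ring has five members, and it shares one edge with the six-membered ring of the ketone. C9 now carries sulfur, the methoxy group, the ketone carbon and C4. C4 carries C8, its hydrogen, the ring methylene and C9, and both are drawn as stereocentres. The difluoromethyl group stays on C8, which is now the carbon of a carbon-nitrogen double bond. The ketone group and the methoxy group are drawn unchanged, and the formal charges on N7 and S2 are gone as drawn.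

A bond's progress is the share made of its change in Wiberg bond order from end to end of the path; the energies, electronic, in the gas phase, at B3LYP-D3(BJ)/def2-SVP, count from the complex of the two partners. The barrier comes to 2.2 kcal/mol, the reaction energy to -39.6 kcal/mol. The saddle point in numbers: C8-C4 2.34 Å (bond order 0.20) and S2-C9 3.25 Å (bond order 0.08).

At the saddle point the two forming bonds have come 14% of their way on the mean; its class, 410 steps computed alike, has a median of 27%, with eight of ten from 22% to 32%: this step lies under the lower end of that span. Up to a reaction energy of -33.6 kcal/mol, their median, these steps make up the more downhill half, with saddle points at a median of 26%; the other half at 29%: in this class the bonds have come less far at the saddle points of the more downhill steps; this step is of the more downhill half. Its class beside two others computed alike, in the order of their median reaction energies; each gives that median and the median of how far the bonds have come at the saddle points: this step's own class, 410 steps: -33.6 kcal/mol, 27%; 54 steps of the kind a ring closure of an alpha-diazoimine to a 1,2,3-triazole: -22.4 kcal/mol, 20%; 44 steps of the kind a loss of carbon dioxide from a 1,3,4-oxathiazol-2-one to a nitrile sulfide: +8.6 kcal/mol, 62%. A next step of this step's class has 5 points to allow for around the class's median: eight of ten or more of its steps keep within that; less far the more downhill that next step is. This step's reaction energy is better taken from ωB97M-V/def2-TZVP, which on the same geometries gives -51.4 kcal/mol. At ωB97M-V/def2-TZVP the median reaction energy for this step's class would be about -44 kcal/mol in place of -33.6 kcal/mol. At ωB97M-V/def2-TZVP the median reaction energy for the loss of carbon dioxide from a 1,3,4-oxathiazol-2-one to a nitrile sulfide would be about +18 kcal/mol in place of +8.6 kcal/mol.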